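Note to self on one carbon shift. Before any calculation, the forecaster could see the drawn structures, the bonds that change, the level and the medium. It could see no energy, no length and no charge.

The reaction as drawn: `C/N=[C:7](\C)[C:2](C)(C)[C-:3]=[NH2+:4]>>C/N=[C:7](\C)[C:3]([NH2:4])=[C:2](C)C`. On the left, C3 carries the formal negative charge and is double-bonded to N4, which carries the formal positive charge and two hydrogens. C2 sits beside C3 and bears two methyl groups and C7, the imine carbon. On the right, C7 sits on C3, N4 is an amino group, and C2 still bears its two methyl groups. The imine unit, with one methyl group on its nitrogen and one on C7, is the same on both sides. Neither side has a ring as drawn. C3-C7 forms and C7-C2 breaks, while C3-N4 drops to a single bond and C3-C2 rises to a double bond.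

The forecaster pictured the reactant as an aminocarbene, with a lone pair on C3 and donation from N4 into its empty orbital. It reasoned that the pi system of the imine would bridge C2 and C3 during the shift. It thought this bridging should keep the barrier down. The forecaster argued that donation from N4 would push the other way. It also assumed that the imine would have to rotate out of its plane to bridge. The forecaster inferred its barrier from the balance of those effects. It expected a neutral conjugated product and a strongly downhill step. The forecaster concluded that such a step should have an early transition state. It expected C7-C2 to be stretched only modestly and the new C3-C7 contact to stay long.

Now the calculation. Along the path the bonds change in one stage, and the path crosses its saddle point with a single imaginary frequency of 461i cm-1. Of the stretching of the two forming and breaking bonds in the imaginary mode, C3-C7 makes up 54%.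

On to the energy. What follows is electronic energy at M06-2X/def2-TZVP on geometries from B3LYP-D3(BJ)/def2-SVP in the gas phase wherever nothing else is named, with each barrier counted from the minimum at the reactant end of the path. The climb comes out as a barrier of 29.6 kcal/mol in electronic energy above the minimum at the reactant end of the path at M06-2X/def2-TZVP//B3LYP-D3(BJ)/def2-SVP in the gas phase. The blind forecast of 17.0 kcal/mol for the barrier in electronic energy above the minimum at the reactant end of the path at M06-2X/def2-TZVP//B3LYP-D3(BJ)/def2-SVP in the gas phase was 12.6 kcal/mol too low. Across the whole step the calculation has a -33.0 kcal/mol reaction energy in electronic energy between the minima at the two ends of the path at M06-2X/def2-TZVP//B3LYP-D3(BJ)/def2-SVP in the gas phase.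

Next the geometry. Three of the four labelled atoms form a ring at the transition state, namely C3, C7 and C2, with C3-N4 outside it. The new bond comes with a C3-C7 distance of 1.49 Å at the product end of the path and a C3-C7 distance of 1.74 Å at the transition state. The forecast of 2.10 Å for C3-C7 was 0.36 Å too long.

The old bond comes with a C7-C2 distance of 1.54 Å at the reactant end of the path and a C7-C2 distance of 1.81 Å at the transition state. The forecast of 1.72 Å for C7-C2 was 0.09 Å too short, which counts as a hit.

Then the electrons. The charges are IAO charges and the bond orders are of Wiberg's kind, in the IAO basis, at B3LYP-D3(BJ)/def2-SVP. The calculation assigns a charge of -0.17 e on C3 at the reactant end of the path, paired with a charge of -0.09 e on C3 at the transition state. The carbon that moves has a charge of 0.19 e on C7 at the reactant end of the path, paired with a charge of 0.18 e on C7 at the transition state. The carbon it departs from has a charge of 0.01 e on C2 at the reactant end of the path, paired with a charge of 0.06 e on C2 at the transition state.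

The bond orders of the pair that forms and breaks run a C3-C7 bond order of 0.62 and a C7-C2 bond order of 0.54. The other pair stands at a C3-N4 bond order of 1.33 and a C3-C2 bond order of 1.25. C3-C7 has covered 60% of the way to its product bond order, and C7-C2 has covered 43% of the way to its product bond order. On average the two forming and breaking bonds stand at 52% of their change in bond order.

Now the position of the saddle point along the path. The blind forecast that the transition state would be early does not hold: this is a central transition state.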